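I read this the way I read any scheme, starting with what hangs on the reacting atoms in `COC(=O)[C:3]#[N+:6][N-:7]C.C[C:8](CC(F)F)=[O:5]>>COC(=O)[C:3]1=[N:6][N:7](C)[C@:8](C)(CC(F)F)[O:5]1`. C3 carries a methyl ester group and sits in a triple bond to N6. N6 has the formal plus charge, and its neighbour N7 has the formal minus charge and a methyl group. On the ketone, C8 carries a methyl group and a methylene group that leads on to a carbon with two fluorines, and it is double-bonded to O5. Partner A is `C[N-:7][N+:6]#[C:3]C(=O)OC`, which bears C3, N6 and N7, and partner B is `C[C:8](=[O:5])CC(F)F`, which bears O5 and C8.

The step drawn here, read from left to right, is a 1,3-dipolar cycloaddition of a nitrile imine to a carbonyl group.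

Reading across the arrow, two bonds form: C3-O5 and N7-C8. The carbon-oxygen bond of the ketone, O5-C8, drops to a single bond, and C3-N6, a triple bond on the left, is a double bond on the right. The product is a five-membered ring holding C3, N6, N7, C8 and O5, with the ester group on C3 and both the methyl group and the fluorinated chain on C8.

So far that is bookkeeping. The drawing leaves open what I care about. Do the two new bonds grow in one go, or does one of them come in a separate stage? How long are they at the transition state? Which partner hands electrons to the other? How high is the climb, and where does the step end?

The path runs in one stage, and along the path N7-C8 and C3-O5 change together. The optimised transition state has C3-O5 at 2.10 Å and N7-C8 at 2.17 Å at the transition state. At that point the reacting atoms form a ring of five atoms. In the finished ring the two new bonds stand at a C3-O5 distance of 1.38 Å at the product end of the path and an N7-C8 distance of 1.48 Å.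

By bond order is meant the Wiberg bond order in the IAO basis, by charge the IAO charge, at B3LYP-D3(BJ)/def2-SVP. How far has each new bond come? The bond order of C3-O5 at the transition state, 0.23, and that of N7-C8, 0.28, are about the same. The calculation also has a synchronicity of 0.88 at the transition state. On average the two forming bonds stand at 26% of their change in bond order at the transition state, and the transition state is early. On the old bonds the same structure has a C3-N6 bond order of 2.02 at the transition state and an O5-C8 bond order of 1.58.

On electron flow, partner A has given up 0.12 e of charge at the transition state, and partner B has taken up 0.12 e of charge at the transition state. Beside that stand the orbital energies of the two partners: the gap from the HOMO of partner A to the LUMO of partner B at B3LYP-D3(BJ)/def2-SVP, 5.6 eV, is smaller than the gap from the HOMO of partner B to the LUMO of partner A at B3LYP-D3(BJ)/def2-SVP, 6.1 eV.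

That leaves the energy. The setting, unless another is named: free energy (low modes after Grimme, 1 atm), ωB97M-V/def2-TZVP//B3LYP-D3(BJ)/def2-SVP, the gas phase, with a barrier measured from the complex of the two partners. The calculation gives a barrier that comes to 14.9 kcal/mol in free energy (low modes after Grimme, 1 atm) above the complex of the two partners at ωB97M-V/def2-TZVP//B3LYP-D3(BJ)/def2-SVP in the gas phase. The step ends in the ring, with a -40.1 kcal/mol reaction energy in free energy (low modes after Grimme, 1 atm) between the minima at the two ends of the path at ωB97M-V/def2-TZVP//B3LYP-D3(BJ)/def2-SVP in the gas phase.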